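Student: In `CCOc1ccc(/[N:1]=[CH:6]/[C:2](C)=[N+:3]=[N-:5])cc1>>CCOc1ccc(-[n:1]2[cH:6][c:2](C)[n:3][n:5]2)cc1`, which bonds have to be made and which have to be broken?

Tutor: The bond to be made is N1-N5, a new bond between the imine nitrogen and the end nitrogen of the diazo group. As drawn, from left to right, this step is a ring closure of an alpha-diazoimine to a 1,2,3-triazole.

Nothing has to break outright: each link of the left side is still there on the right. Written with localized bonds in the ring, N1-C6 and C2-N3 drop to single bonds and C6-C2 rises to a double bond.

Now read the left side along its chain. It is an open-chain molecule with one benzene ring, which carries an ethoxy group and, on the opposite ring carbon, N1. N1 has a single bond to that ring carbon and a double bond to C6. C6 bears one hydrogen and has a single bond to C2. C2 carries a methyl group and has a double bond to N3, and N3 has a double bond to N5. N3 bears a formal positive charge and N5 a formal negative charge.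

The right side is an isomer of the left, with a five-membered ring that runs N1, C6, C2, N3, N5 and back to N1. Three nitrogens stand side by side in that ring, with N5 between N3 and N1. N1 is now bonded to the aryl carbon, to C6 and to N5. C2 is the ring carbon with the methyl group, and C6 is the ring carbon with the hydrogen. The product carries formal charges on none of its atoms.

Electronic energies in the gas phase are used throughout; the two levels differ in how the energy is computed, not in the structures: the geometries are those of B3LYP-D3(BJ)/def2-SVP; reaction energies are differences between the minima at the two ends of the path.

From B3LYP/def2-SVP to B3LYP-D3(BJ)/def2-SVP this step's reaction energy goes from -20.8 kcal/mol to -21.7 kcal/mol, a shift of -0.9 kcal/mol.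

For this class (38 counted steps), the shift has its median at -0.9 kcal/mol; -1.2 kcal/mol to -0.9 kcal/mol holds eight of ten; this step is among those counted and lies at the upper end of that span.

With a further step of this class in hand, its reaction energy at B3LYP/def2-SVP less 0.9 kcal/mol stands for the one at B3LYP-D3(BJ)/def2-SVP; 0.3 kcal/mol is the margin (how far that span reaches from its median); the margin tells how well the one level can stand in for the other in this class, not how accurate either is.

On this step -20.8 kcal/mol less 0.9 kcal/mol gives -21.7 kcal/mol, which is the value computed at B3LYP-D3(BJ)/def2-SVP to the tenth.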